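The bonds to be made and broken are read off the reaction as drawn: `C[Si](C)(C)C[C:1]1=[N:6][C@H:5](C)[CH2:8]1>>C[Si](C)(C)C[C:1](=[CH2:8])/[N:6]=[CH:5]/C`. One bond breaks, C8-C5. C8-C1 rises to a double bond, N6-C5 rises to a double bond, and C1-N6 drops to a single bond. The ring of the reactant has four atoms, C1, N6, C5 and C8; C5 carries the methyl group and C1 the trimethylsilylmethyl group. In the product, these atoms form an open chain. As drawn, from left to right, this step is a four-electron ring opening of a 1-azetine.

Where do the structures come from? The saddle point and the minima on both sides were optimised at B3LYP-D3(BJ)/def2-SVP. Every other level is a single point on those geometries. Three questions are open: how high the barrier is at the geometry's own level, what the other levels give, and how far each of them stands from the geometry's own level.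

Throughout, energies are given in electronic energy at B3LYP-D3(BJ)/def2-SVP in the gas phase, unless something else is named, and a barrier is counted from the reactant at its lowest located minimum. For the saddle point, the calculation finds a barrier of 32.4 kcal/mol in electronic energy above the reactant at its lowest located minimum at B3LYP-D3(BJ)/def2-SVP in the gas phase.

What do the single points give? Keeping the basis set of the geometry, one of them yields a barrier of 35.5 kcal/mol in electronic energy above the reactant at its lowest located minimum at PBE0-D3(BJ)/def2-SVP//B3LYP-D3(BJ)/def2-SVP in the gas phase. A second functional on that basis set yields a barrier of 37.6 kcal/mol in electronic energy above the reactant at its lowest located minimum at ωB97X-D/def2-SVP//B3LYP-D3(BJ)/def2-SVP in the gas phase. A third functional comes with two other basis sets. The pair opens with a barrier of 37.0 kcal/mol in electronic energy above the reactant at its lowest located minimum at M06-2X/6-31G(d)//B3LYP-D3(BJ)/def2-SVP in the gas phase. It closes with a barrier of 35.3 kcal/mol in electronic energy above the reactant at its lowest located minimum at M06-2X/6-311+G(d,p)//B3LYP-D3(BJ)/def2-SVP in the gas phase.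

What of the two ends of the step, open chain against ring? The geometry's own level has a reaction energy of -5.4 kcal/mol in electronic energy between the separate, relaxed molecules of the two sides at B3LYP-D3(BJ)/def2-SVP in the gas phase. The single points, in the same sequence, begin with a reaction energy of 0.1 kcal/mol in electronic energy between the separate, relaxed molecules of the two sides at PBE0-D3(BJ)/def2-SVP//B3LYP-D3(BJ)/def2-SVP in the gas phase. Next stands a reaction energy of 0.2 kcal/mol in electronic energy between the separate, relaxed molecules of the two sides at ωB97X-D/def2-SVP//B3LYP-D3(BJ)/def2-SVP in the gas phase. The third functional has a reaction energy of -1.0 kcal/mol in electronic energy between the separate, relaxed molecules of the two sides at M06-2X/6-31G(d)//B3LYP-D3(BJ)/def2-SVP in the gas phase, and on its other basis set a reaction energy of -2.3 kcal/mol in electronic energy between the separate, relaxed molecules of the two sides at M06-2X/6-311+G(d,p)//B3LYP-D3(BJ)/def2-SVP in the gas phase.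

That leaves the distance of each barrier from the geometry's own level. Taking the levels in the same sequence, going from B3LYP-D3(BJ)/def2-SVP to PBE0-D3(BJ)/def2-SVP//B3LYP-D3(BJ)/def2-SVP, in electronic energy in the gas phase, raises the barrier, counted from the reactant at its lowest located minimum, by 3.1 kcal/mol. Likewise, going from B3LYP-D3(BJ)/def2-SVP to ωB97X-D/def2-SVP//B3LYP-D3(BJ)/def2-SVP, in electronic energy in the gas phase, raises the barrier, counted from the reactant at its lowest located minimum, by 5.2 kcal/mol. For the third functional, going from B3LYP-D3(BJ)/def2-SVP to M06-2X/6-31G(d)//B3LYP-D3(BJ)/def2-SVP, in electronic energy in the gas phase, raises the barrier, counted from the reactant at its lowest located minimum, by 4.6 kcal/mol. Its other basis set remains: going from B3LYP-D3(BJ)/def2-SVP to M06-2X/6-311+G(d,p)//B3LYP-D3(BJ)/def2-SVP, in electronic energy in the gas phase, raises the barrier, counted from the reactant at its lowest located minimum, by 2.9 kcal/mol.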